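Start at the sulfur of `CC[S:3]([CH2:8][CH3:4])=[N:7]S(=O)(=O)CC(=O)OC`. S3 bears two ethyl groups and a double bond to N7. N7 bears a sulfonyl group, whose sulfur carries two oxygens and a methylene, and that methylene stands next to the carbonyl of a methyl ester. The drawing has no formal charges. One of the two ethyl groups takes part: C8 is its methylene carbon, bonded to S3, and C4 is its methyl carbon, which bears H4. The reacting atoms thus make a chain in the drawing, from N7 through S3, C8 and C4 to H4. The reaction as drawn is `CC[S:3]([CH2:8][CH3:4])=[N:7]S(=O)(=O)CC(=O)OC>>[CH2:4]=[CH2:8].CC[S:3][NH:7]S(=O)(=O)CC(=O)OC`. As drawn, from left to right, this step is a syn elimination of a sulfilimine over five centres, the nitrogen taking the beta hydrogen, giving an alkene and a sulfenamide. H4-N7 forms, and H4-C4 and C8-S3 break. C4-C8 rises to a double bond, which gives ethene, `[CH2:4]=[CH2:8]`, with two hydrogens on each carbon. In `CC[S:3][NH:7]S(=O)(=O)CC(=O)OC`, N7 now bears the former H4 and the sulfonyl group and has a single bond to S3, and S3 bears one ethyl group. The class here is one where one molecule passes through the saddle point; the barriers stand above the reactant at its lowest located minimum, and B3LYP-D3(BJ)/def2-SVP, gas phase, supplied energies, geometries and harmonic frequencies. Zero-point energy is what a molecule's vibrations keep at absolute zero; a barrier takes in its change from starting point to saddle point. For this step the calculation gives 22.0 kcal/mol in electronic energy and 18.4 kcal/mol with zero-point energy: its correction is -3.6 kcal/mol. With 95 of the class's steps counted the median correction is -3.7 kcal/mol; four in five range from -3.9 kcal/mol to -3.5 kcal/mol; the step told here lies inside that range. The rule to carry over: electronic barrier less 3.7 kcal/mol gives the barrier with zero-point energy, within 0.2 kcal/mol for at least four in five counted steps. The rule's answer for this step is 18.3 kcal/mol, the calculated barrier 18.4 kcal/mol; they part by 0.1 kcal/mol: inside the margin. On the same geometries the more reliable ωB97M-V/def2-TZVP gives this step an electronic barrier of 33.1 kcal/mol.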